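Begin with what sits on the reacting atoms in `C=[CH2:1].C[N:2](C)[C:5]#N>>C[NH:2]C.C=[CH:1][C:5]#N`: C1 carries a methylene end through its double bond, and N2 carries two methyl groups. The bonds that change in this step: a carbon-carbon bond forms, a hydrogen-nitrogen bond forms, a carbon-hydrogen bond breaks and a carbon-nitrogen bond breaks; the members of its class, steps that start from two molecules, drawn from a public data set and recomputed here, share this pattern. The sorting looks at the changing bonds and at which of them share an atom, at nothing beyond in the molecules; the members hold up to 10 non-hydrogen atoms.

What do you have on the left of the arrow? One molecule, `C=[CH2:1]`, is ethene: C1 is one of its two carbons, and it holds H1 and one further hydrogen. The other, `C[N:2](C)[C:5]#N`, is dimethylcyanamide: N2 has three carbon neighbours, the two methyl carbons and C5, and C5 is the carbon of a cyano group, triple-bonded to its own nitrogen. Which bonds change at the hydrogen? C1-H1 breaks and N2-H1 forms. And at the cyano carbon? N2-C5 breaks and C5-C1 forms. Which atoms make up the saddle point's ring? C1, H1, N2 and C5 form a ring of four atoms there. What is new in the products? In `C[NH:2]C`, dimethylamine, N2 now bears the former H1, and in `C=[CH:1][C:5]#N`, acrylonitrile, C1 now bears the cyano group.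

The two barriers told here count from the separated molecules; in this class two molecules meet at the saddle point; all at B3LYP-D3(BJ)/def2-SVP in the gas phase, the geometries and harmonic frequencies too. Zero-point energy is what a molecule's vibrations keep at absolute zero; a barrier takes in its change from starting point to saddle point. This step's barrier goes from 73.0 kcal/mol in electronic energy to 71.0 kcal/mol with zero-point energy: by -2.0 kcal/mol. Counted over 130 of the class's steps, the correction has a median of -1.6 kcal/mol; the middle four fifths reach from -2.6 kcal/mol to -0.4 kcal/mol; the step told here lies inside that range. The rule to carry over: electronic barrier less 1.6 kcal/mol gives the barrier with zero-point energy, within 1.2 kcal/mol for at least four in five counted steps. What the median correction gives here, 71.4 kcal/mol, misses the computed 71.0 kcal/mol by 0.4 kcal/mol: inside the margin. This step's electronic barrier is better taken from ωB97M-V/def2-TZVP, which on the same geometries gives 80.6 kcal/mol.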